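Start with what the drawing shows. `C/[N:5]=[N+:8](\C)[N-:3]C(=O)C(F)F` is a chain of three nitrogens: N5 bears a methyl group, the middle atom N8 bears a methyl group and the positive charge, and N3 bears the negative charge and a difluoroacetyl group. The alkyne `CO[C:2]#[CH:9]` has a methoxy group on C2 and a hydrogen on C9.

What has to be known at the outset is which ends can meet. Two pairings exist. Path 1 is drawn as `C/[N:5]=[N+:8](\C)[N-:3]C(=O)C(F)F.CO[C:2]#[CH:9]>>CO[C:2]1=[CH:9][N:5](C)[N:8](C)[N:3]1C(=O)C(F)F`: N5-C9 forms and N3-C2 forms, and the nitrogen with the difluoroacetyl group comes to stand beside the carbon with the methoxy group. Path 2 pairs the ends the other way: N5-C2 forms and N3-C9 forms, giving `CO[C:2]1=[CH:9][N:3](C(=O)C(F)F)[N:8](C)[N:5]1C`, where N5 with its methyl group stands beside the methoxy carbon. Either way two bonds form and a ring of five atoms closes. On both paths N5-N8 drops to a single bond and C2-C9 drops from a triple to a double bond.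

Which pairing should have the lower barrier? From the structures alone, the methoxy group would be expected to polarise the alkyne, with C9 as the nucleophilic end and C2 as the carbon able to carry positive charge. The forecaster reasoned that N3 would keep the most nucleophilic lone pair character and that N5 would be the electrophilic terminus. It argued that matching these polarities should bond C9 to N5 and C2 to N3. Path 2 would then pair nucleophile with nucleophile, and that mismatch should demand a higher-energy transition state. The acyl group beside the methoxy group in path 1 was expected to shave a little off this preference without reversing it. The forecaster expected that path 1 would have the lower barrier.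

Energies are given in electronic energy at ωB97M-V/def2-TZVP//B3LYP-D3(BJ)/def2-SVP in the gas phase, unless something else is named, and a barrier is counted from the separated molecules. On the two barriers, the blind forecast that path 1 would have the lower barrier does not hold: the barrier in electronic energy above the separated molecules at ωB97M-V/def2-TZVP//B3LYP-D3(BJ)/def2-SVP in the gas phase on path 1, 11.6 kcal/mol, and that on path 2, 10.7 kcal/mol, are about the same.

That leaves the question of what each saddle point looks like. Bond orders are Wiberg bond orders in the IAO basis, at B3LYP-D3(BJ)/def2-SVP. Take path 1 and ask how far apart the reacting atoms stand. The optimised structure has lengths of 2.05 Å for N5-C9 and 2.42 Å for N3-C2 at the transition state of path 1. How far have these bonds come? N5-C9 has covered 34% of the way to its product bond order, and N3-C2 has covered 21% of the way to its product bond order.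

Now path 2, with the same two questions. Its saddle point has lengths of 2.08 Å for N5-C2 and 2.27 Å for N3-C9 at the transition state of path 2. Here N5-C2 has covered 30% of the way to its product bond order, and N3-C9 has covered 26% of the way to its product bond order. Do the two bonds of this path keep pace? N5-C2 and N3-C9 are about equally far along at the transition state of path 2. And where do the saddle points stand along their paths? The transition state is early in both paths.

How much weight can the gap between the two barriers carry? The barrier in electronic energy above the separated molecules at ωB97M-V/def2-TZVP//B3LYP-D3(BJ)/def2-SVP in the gas phase of path 2 and that of path 1 lie 0.9 kcal/mol apart, which counts as about the same. Path 2 and path 1 lie too close to name a winner.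

Two checks remain for anyone unwilling to stop at one number. Do the two products lie at one energy? The reaction energy in electronic energy between the separate, relaxed molecules of the two sides at ωB97M-V/def2-TZVP//B3LYP-D3(BJ)/def2-SVP in the gas phase on path 2, -72.8 kcal/mol, is lower than that on path 1, -68.1 kcal/mol. And what happens to the gap when the energy comes from the functional used for the geometries? The barrier in electronic energy above the separated molecules at B3LYP-D3(BJ)/def2-SVP in the gas phase on path 2, 4.5 kcal/mol, is higher than that on path 1, 3.1 kcal/mol.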